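What strikes one at first sight of `O=C1CC[CH:5]=[C:2]1Br.O=[N+]([O-])c1cccc([C:9](=[O:1])[O:10][OH:4])c1>>O=C1CC[C@@H:5]2[C@@:2]1(Br)[O:4]2.O=[N+]([O-])c1cccc([C:9]([OH:1])=[O:10])c1` is the double bond of the five-membered ring, which stands next to a ketone and bears a bromine on C2. The step drawn here, read from left to right, is an epoxidation of an alkene by a peracid (the Prilezhaev reaction). Partner A is `O=C1CC[CH:5]=[C:2]1Br`, which bears C2 and C5, and partner B is `[O:1]=[C:9]([O:10][OH:4])c1cccc([N+](=O)[O-])c1`, which bears O1, H4, O4, C9 and O10. In partner B, O4 is the outer oxygen of the peroxide unit, bonded to O10 and to H4, and O1 is the carbonyl oxygen on C9; a nitro group stands meta to the peracid group on the benzene ring. As drawn, C5-O4, C2-O4 and H4-O1 form, while O4-H4 and O4-O10 break. C5-C2 drops to a single bond, and so does C9-O1, while O10-C9 rises to a double bond. The product of partner A carries a three-membered ring of one oxygen and two carbons, fused to the five-membered ring, and the bromine stays in place.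

The forecaster judged this alkene a poor partner for the peroxide oxygen. It reasoned that the ketone and the bromine would both pull electron density out of the double bond. The barrier should therefore stand above that of a plain cycloalkene. The nitro group was thought to make O4 more electrophilic and to stabilize the departing carboxylate, and that should partly compensate. The forecaster reasoned that the shift of H4 would lag behind the transfer of O4. O4-H4 should then be stretched only slightly beyond a normal hydroxyl bond, and H4-O1 should still be long. The forecaster expected a peroxide bond already substantially stretched and the new bonds C5-O4 and C2-O4 partly formed. The forecaster argued that the electron-poor alkene would push the saddle point somewhat later. It concluded that the transition state would be central.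

Unless the sentence names something else, read every energy as free energy (low modes after Grimme, 1 atm) at ωB97M-V/def2-TZVP on geometries from B3LYP-D3(BJ)/def2-SVP in the gas phase and every barrier as measured from the complex of the two partners. The search ends at a saddle point with a single imaginary frequency of 503i cm-1, and the path runs in one stage. How high is the climb? Level after level on the same structures (the saddle point and the minima on both sides, from B3LYP-D3(BJ)/def2-SVP), the barrier in free energy (low modes after Grimme, 1 atm) above the complex of the two partners in the gas phase reads 20.7 kcal/mol at B3LYP-D3(BJ)/def2-SVP, 20.9 kcal/mol at B3LYP-D3(BJ)/def2-TZVP, 34.8 kcal/mol at M06-2X/def2-TZVP, 30.3 kcal/mol at ωB97X-D/def2-SVP and 31.5 kcal/mol at ωB97M-V/def2-TZVP. The blind forecast of 27.0 kcal/mol for the barrier in free energy (low modes after Grimme, 1 atm) above the complex of the two partners at ωB97M-V/def2-TZVP//B3LYP-D3(BJ)/def2-SVP in the gas phase came out 4.5 kcal/mol too low. Past the saddle point comes a reaction energy of -48.5 kcal/mol in free energy (low modes after Grimme, 1 atm) between the minima at the two ends of the path at ωB97M-V/def2-TZVP//B3LYP-D3(BJ)/def2-SVP in the gas phase.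

What does the climb ask of each partner? The electronic distortion energy of partner B at B3LYP-D3(BJ)/def2-SVP in the gas phase, 25.9 kcal/mol, is larger than that of partner A, 3.5 kcal/mol. The contact at the saddle point then answers with an electronic interaction energy of -16.3 kcal/mol between the two distorted partners at the transition state at B3LYP-D3(BJ)/def2-SVP in the gas phase. The frontier orbitals place the HOMO of partner A at -7.0 eV at B3LYP-D3(BJ)/def2-SVP and the LUMO of partner B at -3.0 eV at B3LYP-D3(BJ)/def2-SVP. The gap from the HOMO of partner B to the LUMO of partner A at B3LYP-D3(BJ)/def2-SVP, 6.3 eV, is larger than the gap from the HOMO of partner A to the LUMO of partner B at B3LYP-D3(BJ)/def2-SVP, 4.1 eV.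

Bond orders are Wiberg bond orders in the IAO basis and charges are IAO charges, at B3LYP-D3(BJ)/def2-SVP. Where does the migrating hydrogen stand at the saddle point? For the bond that H4 is leaving, the calculation has an O4-H4 distance of 0.99 Å at the reactant end of the path and an O4-H4 distance of 1.01 Å at the transition state. The forecast of 1.04 Å for O4-H4 came out 0.03 Å too long, which counts as a hit. The receiving oxygen stands at an H4-O1 distance of 1.64 Å, and the path ends at an H4-O1 distance of 0.99 Å at the product end of the path. The blind forecast of 1.55 Å for H4-O1 at the transition state came out 0.09 Å too short, which counts as a hit.

And the heavy atoms? At the ring, C5-O4 at the transition state, 1.89 Å, is shorter than C2-O4, 2.29 Å. The peroxide link goes from an O4-O10 distance of 1.42 Å at the reactant end of the path to an O4-O10 distance of 1.82 Å at the transition state. In terms of electron sharing, the saddle point has a C5-O4 bond order of 0.39, a C2-O4 bond order of 0.20 and an O4-O10 bond order of 0.51. The bonds of the carbon framework and the acid group stand at a C5-C2 bond order of 1.39, a C9-O1 bond order of 1.57 and an O10-C9 bond order of 1.29. On the oxygen that stays with the acid, the calculation passes from a charge of -0.15 e on O10 at the reactant end of the path to a charge of -0.32 e on O10 at the transition state.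

How far has each bond come? C5-O4 has covered 44% of the way to its product bond order, and O4-O10 has covered 47% of the way to its product bond order. C2-O4 has covered 21% of the way to its product bond order. For the hydrogen, H4-O1 has covered 12% of the way to its product bond order, and O4-H4 has covered 9% of the way to its product bond order. The several forming and breaking bonds have made 27% of their change in bond order on average. The blind forecast that the transition state would be central does not hold: the saddle point is early.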